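Question: for the step `[C@H]1(Oc2ccc(c(c2)F)C#N)CN(C[C@H]1[OH:9])S(=O)(c1ccc(cc1Cl)Cl)=O.C1CCN(c2cc[n+:7](cc2)[C:2](=O)C(C)C)C1.[O-:8]C(=O)C>>c1(c(ccc(c1)Cl)S(N1C[C@@H]([O:9][C:2](=O)C(C)C)[C@@H](Oc2cc(F)c(cc2)C#N)C1)(=O)=O)Cl.C([OH:8])(C)=O.[n:7]1ccc(N2CCCC2)cc1`, which bonds change, what does the transition state look like, and how high does the barrier lie?

The substrate carries a five-membered ring with a sulfonyl group on its nitrogen, and that sulfonyl group bears a dichlorophenyl ring. O9 stands on a carbon of the five-membered ring, with H9 on O9, and the adjacent ring carbon bears the aryloxy group with its cyano group and its fluorine. In the isobutyryl pyrrolidinopyridinium, C2 carries a doubly bonded oxygen, an isopropyl group and N7, the ring nitrogen with the positive formal charge. A pyrrolidine ring sits para to N7. In the acetate, O8 bears the negative formal charge.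

O9-C2 forms and H9-O8 forms; C2-N7 breaks and O9-H9 breaks. In the products, C2 is bonded to O9 in the ester, the former H9 sits on O8 in acetic acid, and N7 is a neutral ring nitrogen. The drawing shows an acyl transfer from an acyl pyridinium ion to an alcohol, with a carboxylate taking the proton.

Three things remain open. How long are these bonds at the transition state? How far has each one changed there? How large is the barrier?

The saddle point shows 1.80 Å for O9-C2 and 1.03 Å for H9-O8 and 1.56 Å for C2-N7 and 1.55 Å for O9-H9 in the transition structure. For comparison, the two bonds that break appear with C2-N7 at 1.47 Å at the start of the path and O9-H9 at 1.03 Å at the reactant end of the path. The two new bonds appear with an O9-C2 distance of 1.37 Å in the path's last minimum and H9-O8 at 0.98 Å at the path's end.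

For the extent of each change, note that Wiberg bond orders stem from GFN2-xTB. The forming bonds come out with a bond order of 0.47 for O9-C2 in the transition state and a bond order of 0.72 for H9-O8. The breaking bonds come out with a bond order of 0.78 for C2-N7 and a bond order of 0.12 for O9-H9.

A neural network potential named OrbMol v2 produced the coordinates and energies. The potential approximates ωB97M-V with def2-TZVPD. A small network trained on like steps at the potential's target DFT level corrected the electronic energies. On the energy side, gas-phase electronic energy is meant, counted from the path's first minimum; at the start of the path the molecules form a single complex. This step has an activation barrier of 8.9 kcal/mol. And where do the products lie? The calculation puts the step at a reaction energy that comes to -3.1 kcal/mol between the two end minima, where the products lie together as one complex. Only one starting conformer and arrangement of the partners was followed. Electronic energies include no zero-point energy, while a hydrogen moves in this step. At the end of this path the pyridine has left the carbon; a shallow tetrahedral adduct on the way is not ruled out at the reference level.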